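`C[C@@H:3]1[CH2:4][C:7](CC#N)=[N:9]1>>C/[CH:3]=[N:9]/[C:7](CC#N)=[CH2:4]`

`C[C@@H:3]1[CH2:4][C:7](c2ccccc2F)=[N:9]1>>C/[CH:3]=[N:9]/[C:7](c1ccccc1F)=[CH2:4]`

The pair shown is made of two reactions of a single class: from left to right as drawn, a four-electron ring opening of a 1-azetine each time.

One group separates the two reactions: the cyanomethyl member carries a cyanomethyl group on C7, where the 2-fluorophenyl member carries a 2-fluorophenyl group. The left-hand side of each reaction is a four-membered ring with one nitrogen atom. Its atoms run from C3 through C4 and C7 to N9 and back to C3, and its double bond lies between C7 and N9. The right-hand side of each reaction is an open chain, linked from C3 through N9 and C7 to C4, with C4 as a methylene end. The drawn change of bonds is common to both members. The C4-C3 bond breaks, and no new pair of atoms becomes bonded. N9-C3 rises to a double bond, C4-C7 rises to a double bond, and C7-N9 drops to a single bond. On both sides the varied group is bonded directly to C7, an atom whose bonds change. In the cyanomethyl member, a methylene carbon is the atom joined to C7, and the cyano group stands on that carbon, one atom removed from C7. In the 2-fluorophenyl member, a benzene ring carbon is joined to C7, and the fluorine stands on the adjacent ring carbon.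

Two reaction energies within 1.0 kcal/mol of each other are too close to call; otherwise the more negative one is named as the lower; both reaction energies are defined alike: the difference between the reactant and the product, each at its lowest located minimum, with the left-hand side subtracted; the reaction energies compared are electronic ones, for the gas phase; the four numbers rest on the structures optimised at B3LYP-D3(BJ)/def2-SVP.

At B3LYP/def2-SVP the cyanomethyl member shows a reaction energy of -7.3 kcal/mol, the 2-fluorophenyl member one of -3.3 kcal/mol; the cyanomethyl member's reaction energy is the lower of the two, by 4.0 kcal/mol.

At B3LYP-D3(BJ)/def2-SVP the reaction energy of the cyanomethyl member is -7.5 kcal/mol and that of the 2-fluorophenyl member -3.8 kcal/mol: the cyanomethyl member is lower in reaction energy by 3.7 kcal/mol.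

The difference, the 2-fluorophenyl member's reaction energy less the cyanomethyl member's, is what a formal exchange would cost or give: the 2-fluorophenyl member's reaction forwards together with the cyanomethyl member's backwards.

The step from B3LYP/def2-SVP to B3LYP-D3(BJ)/def2-SVP changes the reaction energy of the cyanomethyl member by -0.2 kcal/mol and that of the 2-fluorophenyl member by -0.5 kcal/mol; with its sign, the difference is +4.0 kcal/mol before and +3.7 kcal/mol after the change, 0.3 kcal/mol apart.

For this class the count runs over 399 pairs, which draw on 336 reactions: 0.3 kcal/mol is the median size of a difference's change, 1.0 kcal/mol that of a reaction energy's shift; in eight pairs out of ten the change is 0.7 kcal/mol or less; 312 pairs can be ranked at B3LYP/def2-SVP, and at B3LYP-D3(BJ)/def2-SVP the ranking is unchanged in 297, reversed in 1 and lost, as too close, in 14; this pair was itself counted.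

Given a further pair from this class, no correction is applied: the difference at B3LYP/def2-SVP is taken over at B3LYP-D3(BJ)/def2-SVP, and eight times out of ten that misses by 0.7 kcal/mol or less; the ranking is kept in 297 of 312 ranked pairs; the 0.3 kcal/mol of a difference compares with 1.0 kcal/mol for a reaction energy on its own: at least double; what is measured is the change of level, not the error of either level.

The rule, applied to this pair, misses by 0.3 kcal/mol, within the 0.7 kcal/mol allowed; at B3LYP/def2-SVP as at B3LYP-D3(BJ)/def2-SVP, the lower reaction energy belongs to the cyanomethyl member.

How often such an estimate holds was counted on some computed cases of the class; for further cases it may hold less often.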